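`CO/[CH:8]=[CH:6]/[CH:1]=[CH:4]/C.FC[CH:5]=[O:7]`

Let us begin with what stays the same in both reactions. You have an aldehyde, `O=CCF`, with a fluorine on the carbon next to its carbonyl group, and a diene chain whose atoms run C8, C6, C1, C4, with a methyl group on C4. Here is the reaction for the methoxy member: `CO/[CH:8]=[CH:6]/[CH:1]=[CH:4]/C.FC[CH:5]=[O:7]>>CO[C@H:8]1[CH:6]=[CH:1][C@@H:4](C)[O:7][C@H:5]1CF`. Read it through and you find two new bonds in the same step: C8-C5 forms and C4-O7 forms, and the product carries a six-membered ring. Inside that ring, C8-C6 drops to a single bond, C1-C4 drops to a single bond, C6-C1 rises to a double bond and C5-O7 drops to a single bond.

What differs? One group, on C8. In the methoxy member the oxygen of the group is bonded directly to C8. In the methoxymethyl member, `C/[CH:4]=[CH:1]/[CH:6]=[CH:8]/COC`, a methylene carbon stands between that oxygen and C8. That carbon gains a bond in the reaction, which puts the change right on a reacting atom.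

What does this swap do to the barrier? And what happens at each new bond in the transition state? Fix the convention for the energies: the setting, unless another is named: electronic energy, ωB97M-V/def2-TZVP//B3LYP-D3(BJ)/def2-SVP, the gas phase, with a barrier measured from the separated molecules. Now the barrier. Going from the methoxy member to the methoxymethyl member lowers the barrier in electronic energy above the separated molecules at ωB97M-V/def2-TZVP//B3LYP-D3(BJ)/def2-SVP in the gas phase by 4.2 kcal/mol, from 23.3 kcal/mol to 19.1 kcal/mol.

What do the two transition states look like? In both members the transition state is endo, its reacting atoms forming a ring of six. Where on the path do they sit? The transition state is central in both members. You need one convention for what comes next: the bond orders are of Wiberg's kind, in the IAO basis and the charges are IAO charges, at B3LYP-D3(BJ)/def2-SVP.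

You start at the carbon that carries the group, with its new bond C8-C5, and with what the two members share. The two members are about the same in the share of its change in bond order that C8-C5 has made, the charge on C4 and the charge on O7, all at the transition state. What differs at C8 itself? The charge on C8 at the transition state of the methoxy member, 0.06 e, is more positive than that at the transition state of the methoxymethyl member, -0.16 e. And at its partner across the new bond? The charge on C5 at the transition state of the methoxy member, 0.12 e, is more negative than that at the transition state of the methoxymethyl member, 0.15 e.

Now turn to the other new bond, C4-O7, at the methyl end of the chain. How far has it come? The share of its change in bond order that C4-O7 has made at the transition state of the methoxy member, 42%, is larger than that at the transition state of the methoxymethyl member, 35%.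

Where does the step end? The reaction energy in electronic energy between the separate, relaxed molecules of the two sides at ωB97M-V/def2-TZVP//B3LYP-D3(BJ)/def2-SVP in the gas phase for the methoxymethyl member, -31.8 kcal/mol, is lower than that for the methoxy member, -25.6 kcal/mol.

Finally, look at the barriers at the level of the geometries: the barrier in electronic energy above the separated molecules at B3LYP-D3(BJ)/def2-SVP in the gas phase for the methoxy member, 17.0 kcal/mol, is higher than that for the methoxymethyl member, 13.3 kcal/mol.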